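`C=CC[N+:4](=[CH2:3])[O-:5].CO[C:8](C)=[CH2:2]`

What does exchanging a methoxy group for a trifluoromethyl group on C8 do to the exo addition of the nitrone `C=CC[N+:4](=[CH2:3])[O-:5]` to its alkene partner?

As drawn, the alkene partner is `[CH2:2]=[C:8](C)OC` in the methoxy member and `[CH2:2]=[C:8](C)C(F)(F)F` in the trifluoromethyl member. Both alkenes have an unsubstituted methylene end, C2, and a substituted end, C8, which carries a methyl group beside the varied group. The nitrone is the same in both members, with its allyl arm on N4. C3-C2 forms and O5-C8 forms. C3-N4 and C2-C8, both drawn double, drop to single bonds. The varied group therefore stands directly on an atom that gains a bond, and the product is a five-membered ring holding N4 and O5.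

From the structures one would expect the lone pair of the methoxy oxygen to push electron density onto C2. The forecaster reasoned that this would match C2 to the electrophilic nitrone carbon C3. It also reasoned that the methoxy oxygen would stabilize positive charge developing at C8. The forecaster thought that the trifluoromethyl group could stabilize no such charge. The forecaster concluded that the methoxy member would have the lower barrier and that the gap would be clear.

The level is ωB97M-V/def2-TZVP//B3LYP-D3(BJ)/def2-SVP in the gas phase and the energies are given in electronic energy, unless something else is named; a barrier is counted from the separated molecules. The blind forecast that the methoxy member would have the lower barrier does not hold: the barrier in electronic energy above the separated molecules at ωB97M-V/def2-TZVP//B3LYP-D3(BJ)/def2-SVP in the gas phase for the trifluoromethyl member, 9.0 kcal/mol, is lower than that for the methoxy member, 12.8 kcal/mol. On the size of the gap, the blind forecast of 3.0 kcal/mol for the gap by which the methoxy member would lie below the other, both barriers taken in electronic energy above the separated molecules at ωB97M-V/def2-TZVP//B3LYP-D3(BJ)/def2-SVP in the gas phase, came out 6.8 kcal/mol too large. In the calculation, the barrier in electronic energy above the separated molecules at ωB97M-V/def2-TZVP//B3LYP-D3(BJ)/def2-SVP in the gas phase of the trifluoromethyl member lies 3.8 kcal/mol below that of the methoxy member. For the level that supplied the geometries, the barrier in electronic energy above the separated molecules at B3LYP-D3(BJ)/def2-SVP in the gas phase for the methoxy member, 6.5 kcal/mol, is higher than that for the trifluoromethyl member, 2.7 kcal/mol.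

Now the transition states, where the reacting atoms form a ring of five atoms in each member. The charges are IAO charges and the bond orders are of Wiberg's kind, in the IAO basis, at B3LYP-D3(BJ)/def2-SVP. The transition state is early in both members. The varied group stands on C8, and the bond to ask about next is O5-C8. For that bond, O5-C8 stands at 26% of its change in bond order at the transition state of the methoxy member, and O5-C8 stands at 31% of its change in bond order at the transition state of the trifluoromethyl member. At the two ends of O5-C8, the charge on C8 at the transition state of the methoxy member, 0.26 e, is more positive than that at the transition state of the trifluoromethyl member, 0.01 e, and the charge on O5 at the transition state of the methoxy member, -0.51 e, is more negative than that at the transition state of the trifluoromethyl member, -0.44 e. Turning to the other new bond, the two members are about the same in the share of its change in bond order that C3-C2 has made and the charge on C3, all at the transition state. The step ends with the ring closed, and the reaction energy in electronic energy between the separate, relaxed molecules of the two sides at ωB97M-V/def2-TZVP//B3LYP-D3(BJ)/def2-SVP in the gas phase for the methoxy member, -38.7 kcal/mol, and that for the trifluoromethyl member, -38.0 kcal/mol, are about the same.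

That leaves the methylene end of the alkene. The charge on C2 at the transition state of the trifluoromethyl member, -0.31 e, is more positive than that at the transition state of the methoxy member, -0.36 e. Does the charge on C2 go along with the barrier here?

In this pair the lower barrier in electronic energy above the separated molecules at ωB97M-V/def2-TZVP//B3LYP-D3(BJ)/def2-SVP in the gas phase goes with the less negative charge on C2 at the transition state. Endo and exo go by the alkene's methyl group here, and not by its trifluoromethyl or ether group.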